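`C[c:5]1[n:4][n:7][cH:6][n:8][n:10]1.[CH:11]#[CH:2]>>C[C@@:5]12[N:4]=[N:7][C@@H:6]([N:8]=[N:10]1)[CH:2]=[CH:11]2`

`C[c:5]1[n:4][n:7][cH:6][n:8][n:10]1.COB(OC)[C:11]#[CH:2]>>COB(OC)[C:11]1=[CH:2][C@@H:6]2[N:7]=[N:4][C@@:5]1(C)[N:10]=[N:8]2`

Read from left to right, both reactions drawn here are of one class: each is a Diels-Alder reaction of an azine with an alkyne.

Common to the hydrogen member and the dimethoxyboryl member is the azine, a six-membered ring of two carbons and four nitrogens. Its ring atoms C5 and C6 are linked through N4-N7 on one side and through N10-N8 on the other. C5 carries a methyl group and C6 a hydrogen. The partner in each reaction is an alkyne with C11 and C2 as its triple-bonded carbons, and C2 carries a hydrogen in both. Two bonds form, C5-C11 and C6-C2, and no bond breaks as drawn. C11-C2 drops from a triple to a double bond. In the azine ring, C5-N4, C5-N10, N7-C6 and N8-C6 each drop to a single bond, and N4-N7 and N10-N8 each rise to a double bond. The one changed group stands directly on C11, an atom of the new bond C5-C11: the hydrogen member has a hydrogen there, and the dimethoxyboryl member has a boron atom bearing two methoxy groups. Each product is a bridged bicycle with C5 and C6 as bridgeheads, joined by three two-atom bridges: N4-N7, N10-N8 and C11-C2.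

Either member's barrier starts from the separated molecules; electronic energy and the level B3LYP-D3(BJ)/def2-SVP apply to every barrier here; the energies in both media rest on the geometries optimised in the gas phase; two barriers that lie 1.0 kcal/mol or less apart count as too close to call.

In the gas phase the calculation gives 14.2 kcal/mol for the hydrogen member and 10.2 kcal/mol for the dimethoxyboryl member: the two lie 4.0 kcal/mol apart, and the dimethoxyboryl member has the lower barrier.

The hydrogen member comes to a barrier of 14.2 kcal/mol in a conductor-like polarizable continuum model of toluene, the dimethoxyboryl member to one of 10.9 kcal/mol; between the two lies a gap of 3.3 kcal/mol, the dimethoxyboryl member being the lower.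

The hydrogen member's barrier moves by 0.0 kcal/mol from the gas phase to the conductor-like model of toluene, the dimethoxyboryl member's by +0.7 kcal/mol: the gap (the dimethoxyboryl member's barrier less the hydrogen member's) goes from -4.0 kcal/mol to -3.3 kcal/mol and so moves by 0.7 kcal/mol.

Over 100 counted pairs, made of 84 reactions of this class, a single barrier moves by a median of 0.2 kcal/mol, the gap of a pair by a median of 0.2 kcal/mol, signs left aside; eight of ten gaps stay within 0.5 kcal/mol; 46 of the pairs have a gap that is called in the gas phase: in the conductor-like model of toluene the order is kept in 38 of these, turned round in none and too close to call in 8; this pair is among those counted.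

When a further pair of the class is taken up, the gap in the conductor-like model of toluene is estimated as the gap in the gas phase, plus or minus 0.5 kcal/mol in eight cases of ten; a barrier's own median move, 0.2 kcal/mol, does not exceed a gap's 0.2 kcal/mol; what is counted is what the change of medium does to a pair's gap, not the error of the continuum model.

The gap of this pair moves by 0.7 kcal/mol, which lies beyond the 0.5 kcal/mol that covers eight cases of ten; the dimethoxyboryl member has the lower barrier in the gas phase and in the conductor-like model of toluene alike: the order holds.

How often such an estimate holds was counted on some computed cases of the class; for further cases it may hold less often.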